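`Fc1cc(F)cc(/[CH:6]=[S+:9]/[O-:5])c1.FC(F)(F)[C:7]#[CH:3]`

The bonds to be made are C6-C7 and O5-C3, in the reaction `Fc1cc(F)cc(/[CH:6]=[S+:9]/[O-:5])c1.FC(F)(F)[C:7]#[CH:3]>>Fc1cc(F)cc([C@H:6]2[S:9][O:5][CH:3]=[C:7]2C(F)(F)F)c1`. As drawn, from left to right, this step is a 1,3-dipolar cycloaddition of a sulfine (a thiocarbonyl oxide) to an alkyne. In the sulfine `[O-:5]/[S+:9]=[CH:6]/c1cc(F)cc(F)c1`, C6 carries one hydrogen, a phenyl ring with two fluorine atoms, each meta to the point of attachment, and a double bond to S9. S9 carries O5, and the drawing puts a positive formal charge on S9 and a negative one on O5. In the alkyne `[CH:3]#[C:7]C(F)(F)F`, C7 bears the trifluoromethyl group and C3 bears the hydrogen.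

The three atoms C6, S9 and O5 form a chain, and its two ends take up the two alkyne carbons: C6 bonds to C7, the carbon with the trifluoromethyl group, and O5 bonds to C3, the carbon with the hydrogen. S9 stays in the middle of the chain, bonded to C6 and O5. C6-S9 drops to a single bond, and C7-C3 goes from a triple bond to a double bond. The formal charges on S9 and O5 are gone in the drawn product, `Fc1cc(F)cc([C@H:6]2[S:9][O:5][CH:3]=[C:7]2C(F)(F)F)c1`. This molecule contains a five-membered ring in which sulfur and oxygen are neighbours and the two former alkyne carbons are joined by the double bond. C6 now has four different neighbours and is drawn as a stereocentre.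

Turning to the path, unless something else is named, an energy here is an electronic energy at B3LYP-D3(BJ)/def2-SVP in the gas phase, and a barrier is counted from the complex of the two partners. The charges are IAO charges and the bond orders are of Wiberg's kind, in the IAO basis. The pairs of atoms to watch are C6 with C7 and O5 with C3, and at 26% of the stretch of the path in which the bonds change the electronic energy at B3LYP-D3(BJ)/def2-SVP in the gas phase is 11.9 kcal/mol above the complex of the two partners, with C6-C7 at 2.46 Å (bond order 0.16), O5-C3 at 2.17 Å (0.21). Where does the transition state lie? The transition state comes at 38% of the stretch of the path in which the bonds change. How high is it? The path has a barrier in electronic energy above the complex of the two partners at B3LYP-D3(BJ)/def2-SVP in the gas phase that comes to 13.4 kcal/mol. Beside it stands a barrier in electronic energy above the complex of the two partners at ωB97M-V/def2-TZVP//B3LYP-D3(BJ)/def2-SVP in the gas phase that comes to 20.6 kcal/mol. How far have the two forming bonds changed by then? The two forming bonds have made 28% of their change in bond order at the transition state, on average: by that measure (under 40% early, over 60% late) it is early; where it lies on the way, in per cent of the stretch, is another measure. Along the path the bonds change in one stage. Attention returns to C6-C7 and O5-C3, where at 52% of the stretch of the path in which the bonds change the electronic energy at B3LYP-D3(BJ)/def2-SVP in the gas phase is 9.9 kcal/mol above the complex of the two partners, with C6-C7 at 2.19 Å (bond order 0.46), O5-C3 at 1.86 Å (0.57). At 52% of that stretch the path is not yet at its end: the energy there lies 71.9 kcal/mol above the minimum at the product end of the path. The step as a whole has a reaction energy in electronic energy between the minima at the two ends of the path at B3LYP-D3(BJ)/def2-SVP in the gas phase that comes to -62.0 kcal/mol. Oxidised sulfur needs a larger basis than def2-SVP. With the geometries unchanged, a better level, ωB97M-V/def2-TZVP, gives this step a reaction energy of -54.2 kcal/mol.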